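`C=[CH:3][O:7][CH2:4][O:9]NN`

Let us start with the bonds. C3-O9 forms, while C3-O7 breaks and C4-O9 breaks. We write the step out as `C=[CH:3][O:7][CH2:4][O:9]NN>>[O:7]=[CH2:4].C=[CH:3][O:9]NN` and read it slowly.

In the reactant `C=[CH:3][O:7][CH2:4][O:9]NN` the vinyl carbon C3 is joined to O7, O7 to the methylene carbon C4, and C4 to O9, which carries the chain of two nitrogens. The atoms C3, O7, C4 and O9 stand in one row along the chain. Formaldehyde, `[O:7]=[CH2:4]`, leaves from the middle of that row, and C4-O7 rises to a double bond. What remains is `C=[CH:3][O:9]NN`, in which O9 now sits on the vinyl carbon in the place that O7 held. So the vinyl group is handed from one oxygen to the other, and the methylene unit goes off with the oxygen that has let go.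

At the saddle point the reacting atoms form a ring of four atoms: C3, O7, C4 and O9. Every bond that changes lies on that ring.

Now we need an energy, and with it a convention. For everything we write from here on, barriers are counted from the minimum at the reactant end of the path; unless something else is named they are given in electronic energy, in the gas phase, at B3LYP-D3(BJ)/def2-SVP. The saddle point and the minima on both sides of it are optimised at that level; every other level is a single point on those same structures.

How high is the climb into this ring at the geometry's own level? The calculation gives a barrier in electronic energy above the minimum at the reactant end of the path at B3LYP-D3(BJ)/def2-SVP in the gas phase that comes to 70.3 kcal/mol. And where does the path end, once formaldehyde has left? We write beside it a 15.2 kcal/mol reaction energy in electronic energy between the minima at the two ends of the path at B3LYP-D3(BJ)/def2-SVP in the gas phase.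

How does the number differ when we take the other levels on these structures? We go through them by name, beginning with the level that keeps the basis set and leaves out the dispersion term. There we find a barrier in electronic energy above the minimum at the reactant end of the path at B3LYP/def2-SVP//B3LYP-D3(BJ)/def2-SVP in the gas phase that comes to 70.9 kcal/mol. As for the shift, going from B3LYP-D3(BJ)/def2-SVP to B3LYP/def2-SVP//B3LYP-D3(BJ)/def2-SVP, in electronic energy in the gas phase, moves the barrier, counted from the minimum at the reactant end of the path, by 0.6 kcal/mol, which counts as about the same. The reaction energy at this level is a 14.8 kcal/mol reaction energy in electronic energy between the minima at the two ends of the path at B3LYP/def2-SVP//B3LYP-D3(BJ)/def2-SVP in the gas phase.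

Next on the board are the two levels with the triple-zeta basis set. The one we take now yields a barrier in electronic energy above the minimum at the reactant end of the path at M06-2X/def2-TZVP//B3LYP-D3(BJ)/def2-SVP in the gas phase that comes to 73.2 kcal/mol. Against our starting level, going from B3LYP-D3(BJ)/def2-SVP to M06-2X/def2-TZVP//B3LYP-D3(BJ)/def2-SVP, in electronic energy in the gas phase, raises the barrier, counted from the minimum at the reactant end of the path, by 2.9 kcal/mol. For the two ends of the path it has a 16.3 kcal/mol reaction energy in electronic energy between the minima at the two ends of the path at M06-2X/def2-TZVP//B3LYP-D3(BJ)/def2-SVP in the gas phase.

One level is left. Its single points come out with a barrier in electronic energy above the minimum at the reactant end of the path at ωB97M-V/def2-TZVP//B3LYP-D3(BJ)/def2-SVP in the gas phase that comes to 70.0 kcal/mol, and for the ends of the path with a 14.6 kcal/mol reaction energy in electronic energy between the minima at the two ends of the path at ωB97M-V/def2-TZVP//B3LYP-D3(BJ)/def2-SVP in the gas phase. What is the shift here? We note that going from B3LYP-D3(BJ)/def2-SVP to ωB97M-V/def2-TZVP//B3LYP-D3(BJ)/def2-SVP, in electronic energy in the gas phase, moves the barrier, counted from the minimum at the reactant end of the path, by 0.3 kcal/mol, which counts as about the same.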